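What happens in the ring of atoms where the bonds change in `C[C:2](=O)[NH:7]/[C:6](N)=[C:5](\C)O>>C[C:2](=O)[C:6]1(N)[C:5](C)(O)[NH:7]1`?

Those bonds change among C2, N7, C5 and C6, the reacting atoms, which form a ring of four atoms at the saddle point. This step is classed by the bonds that change in it: a carbon-carbon bond forms, a carbon-nitrogen bond forms, a carbon-nitrogen bond breaks and a carbon-carbon double bond becomes a single bond; the other members are steps that start from one molecule, taken from two public data sets and computed anew, that share this pattern. The sorting looks at the changing bonds and at which of them share an atom, at nothing beyond in the molecule; the members hold up to 10 non-hydrogen atoms.

Take the reactant atom by atom. It contains no ring. C2 is a carbonyl carbon: it carries a methyl group and a doubly bonded oxygen, and its third bond runs to N7. C2 and N7 form the amide link of the molecule. N7 carries one hydrogen and is also bonded to C6. C6 carries an amino group and is doubly bonded to C5, and C5 carries a methyl group and a hydroxyl group.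

Now the changes. N7-C2 breaks, and C6-C2 forms in the same step. N7-C5 forms, and C6-C5 drops to a single bond. The product has a new three-membered ring made of N7, C5 and C6. C6 now bears the amino group and the acetyl group, attached through C2, which has become a ketone carbon, and C5 bears its methyl and hydroxyl groups on a ring carbon.

The two barriers are taken from the minimum at the reactant end of the path; one level serves throughout, B3LYP-D3(BJ)/def2-SVP in the gas phase, for geometries and harmonic frequencies too; in this class one molecule passes through the saddle point. No vibration is ever at rest; what all of them keep at absolute zero is the zero-point energy, and its change enters the barrier. This step's barrier: 84.2 kcal/mol in electronic energy, 82.3 kcal/mol with zero-point energy; the correction is -1.9 kcal/mol. Over 180 counted steps of the class: a median correction of -2.0 kcal/mol, -3.8 kcal/mol to -1.2 kcal/mol for four in five; this step's correction lies inside that range. A margin of 1.8 kcal/mol around the electronic barrier less 2.0 kcal/mol took in at least four in five of these steps: keep it for a further step. The rule's answer for this step is 82.2 kcal/mol, the calculated barrier 82.3 kcal/mol; they part by 0.1 kcal/mol: inside the margin.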